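Question: for the loss of dihydrogen from `[CH3:7][C@@]1(CO)[CH2:4][NH:6]1`, follow the changing bonds along the path and say where the transition state lies, what the barrier is, and whether the bonds change one by one.

The reacting atoms form a ring of five: H7, C7, the quaternary ring carbon that carries C7, C4 and H4. That quaternary carbon is a spectator; it links the methyl carbon C7 to the ring carbon C4 and keeps all its own bonds. The labelled reactant is `OC[C@@]1([CH3:7])[NH:6][CH2:4]1`. H7 is one of the methyl hydrogens on C7, and H4 is a hydrogen on C4, the methylene carbon of the three-membered ring, whose other ring neighbour is the nitrogen N6. The hydroxymethyl group on the quaternary carbon takes no part.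

Reading the drawn reaction `OC[C@@]1([CH3:7])[NH:6][CH2:4]1>>OC[C@@]1([CH2-:7])[NH:6][CH+:4]1.[H][H]`, three bonds are at stake. C7-H7 breaks. C4-H4 breaks. H7-H4 forms, and the two hydrogens leave as `[H][H]`. What remains is `[CH2-:7][C@@]1(CO)[CH+:4][NH:6]1`, drawn with a negative formal charge on C7 and a positive formal charge on C4, the three-membered ring still closed.

The open questions are these. Where do the two hydrogens stand near the start of the stretch in which the bonds change, and what is the energy there? Where in that stretch is the transition state? How high is it? Do C7-H7 and H7-H4 change one after the other?

Two conventions are needed for the answer. For the energies, the level is B3LYP-D3(BJ)/def2-SVP in the gas phase and the energies are given in electronic energy, unless something else is named; a barrier is counted from the minimum at the reactant end of the path. For the bonds, the bond orders are of Wiberg's kind, in the IAO basis and the charges are IAO charges.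

Start at the reactant end and look at the gap between H7 and H4 and at the two bonds that hold these hydrogens to carbon: at 6% of the stretch of the path in which the bonds change the electronic energy at B3LYP-D3(BJ)/def2-SVP in the gas phase is 99.8 kcal/mol above the minimum at the reactant end of the path, with H7-H4 at 1.57 Å (bond order 0.06), C7-H7 at 1.24 Å (0.88), C4-H4 at 1.38 Å (0.86).

Next comes the top of the profile. By the calculation, the transition state lies at 34% of the stretch of the path in which the bonds change. The calculation gives a 130.4 kcal/mol barrier in electronic energy above the minimum at the reactant end of the path at B3LYP-D3(BJ)/def2-SVP in the gas phase. On the same geometries it gives a 136.6 kcal/mol barrier in electronic energy above the minimum at the reactant end of the path at ωB97M-V/def2-TZVP//B3LYP-D3(BJ)/def2-SVP in the gas phase.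

Beyond the top, the thing to look at is again the pair of hydrogens, now against the two carbons they are leaving: at 49% of the stretch of the path in which the bonds change the electronic energy at B3LYP-D3(BJ)/def2-SVP in the gas phase is 125.9 kcal/mol above the minimum at the reactant end of the path, with H7-H4 at 0.86 Å (bond order 0.71), C7-H7 at 1.71 Å (0.23), C4-H4 at 1.77 Å (0.22).

There remains the question of sequence for the hydrogen H7, which sits in one breaking and one forming bond. The calculation finds that along the path C7-H7 and H7-H4 change together.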